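I look at what the forecaster looked at: `[CH2:8]=[N+:6]=[N-:2].N#CC[C:3]#[CH:1]>>N#CC[C:3]1=[CH:1][N:2]=[N:6][CH2:8]1`. The forecaster thought that the cyano group sat one carbon away from the triple bond and should act on it only weakly. The step drawn here, read from left to right, is a 1,3-dipolar cycloaddition of a diazo compound to an alkyne. Partner A is `[CH2:8]=[N+:6]=[N-:2]`, which bears N2, N6 and C8, and partner B is `[CH:1]#[C:3]CC#N`, which bears C1 and C3.

I read the drawing before anything else. Two bonds form, C8-C3 and N2-C1. C8-N6 drops to a single bond. C3-C1 is triple on the left and double on the right. N6 carries a formal plus and N2 a formal minus on the left, and the right side has no formal charges. The product ring has five atoms: C3, C1, N2, N6 and C8. The arm with the cyano group stays on C3, and C1 keeps its hydrogen. That fixes the map.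

Now the forecaster's reasoning, one step at a time. The forecaster judged that partner B would remain an essentially unactivated alkyne. It reasoned that partner A would be a reactive dipole, but that such an alkyne would still leave a barrier to climb. The barrier guess would rest on those two thoughts. Then the lengths. The forecaster reasoned that C8-C3 should be the stronger interaction and should come out the shorter forming bond. It expected N2-C1 to stay the longer one. The forecaster expected both distances to remain long against the final single bonds. It pictured an alkyne only moderately bent and a dipole still largely linear. The forecaster concluded that the transition state should be early, and it reasoned that a strongly exothermic ring closure would support that.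

I turn to the calculation now. First the height of the climb. Unless the sentence names something else, read every energy as electronic energy at M06-2X/def2-TZVP on geometries from B3LYP-D3(BJ)/def2-SVP in the gas phase and every barrier as measured from the separated molecules. The calculation gives a barrier of 15.9 kcal/mol at M06-2X/def2-TZVP//B3LYP-D3(BJ)/def2-SVP in the gas phase, in electronic energy, above the separated molecules. The blind forecast of 14.0 kcal/mol for the barrier in electronic energy above the separated molecules at M06-2X/def2-TZVP//B3LYP-D3(BJ)/def2-SVP in the gas phase was 1.9 kcal/mol too low, which counts as a hit. The step closes with a -53.6 kcal/mol reaction energy at M06-2X/def2-TZVP//B3LYP-D3(BJ)/def2-SVP in the gas phase, in electronic energy, between the separate, relaxed molecules of the two sides.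

Next the saddle point itself. It has a single imaginary frequency of 469i cm-1. The path runs in one stage. Of the stretching of the two forming bonds in the imaginary mode, C8-C3 makes up 67%.

I go bond by bond now, starting from C8. The optimised structure has C8-C3 at 2.24 Å at the transition state. The forecast of 2.20 Å for C8-C3 was 0.04 Å too short, which counts as a hit. For the nitrogen end, the same structure has N2-C1 at 2.33 Å. The forecast of 2.42 Å for N2-C1 was 0.09 Å too long, which counts as a hit. In the product I find C8-C3 at 1.49 Å at the product end of the path and N2-C1 at 1.43 Å.

Now the electrons. One convention comes in here: bond orders are Wiberg bond orders in the IAO basis and charges are IAO charges, at B3LYP-D3(BJ)/def2-SVP. On C8 I read -0.42 e on C8 at the reactant end of the path and -0.30 e on C8 at the transition state. On N2 I read -0.15 e on N2 at the reactant end of the path and -0.08 e on N2 at the transition state. On C3 I read -0.04 e on C3 at the reactant end of the path and -0.06 e on C3 at the transition state. On C1 I read -0.19 e on C1 at the reactant end of the path and -0.24 e on C1 at the transition state. Partner A has given up 0.13 e of charge at the transition state, and partner B has taken up 0.13 e of charge at the transition state.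

Now the bonds that carry the change. The two forming bonds stand at a C8-C3 bond order of 0.31 at the transition state and an N2-C1 bond order of 0.26. The bonds of the starting molecules carry a C8-N6 bond order of 1.32, a C3-C1 bond order of 2.57 and an N6-N2 bond order of 2.31. C8-C3 stands at 30% of its change in bond order, and N2-C1 stands at 23% of its change in bond order. The two forming bonds have made 27% of their change in bond order on average. I also note a synchronicity of 0.86 at the transition state. That leaves the position on the path. The blind forecast that the transition state would be early holds: the transition state is early.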